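I begin with what the forecaster could see: the structures, the bonds that change, the level and the medium. It could see no number of the calculation. I write the step down as drawn: `C[C:6](C)=[N+:8]=[N-:4].C[C:1](C)=[CH:9]CC#N>>C[C:6]1(C)[N:8]=[N:4][C:1](C)(C)[CH:9]1CC#N`

The step drawn here, read from left to right, is a 1,3-dipolar cycloaddition of a diazo compound to an alkene. Partner A is `C[C:6](C)=[N+:8]=[N-:4]`, which bears N4, C6 and N8, and partner B is `C[C:1](C)=[CH:9]CC#N`, which bears C1 and C9.

Now I read the atoms. In partner A, N8 stands between C6 and N4, and C6 carries two methyl groups. In partner B, C1 carries two methyl groups and is doubly bonded to C9. C9 carries one hydrogen and a chain that ends in the cyano group. Two bonds form: C6-C9 and N4-C1. C6-N8 drops to a single bond, and C9-C1 drops to a single bond. The product holds a five-membered ring with a nitrogen-nitrogen double bond.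

I stop reading the drawing here and turn to what the forecaster made of it. The forecaster reasoned that the two methyl groups on C6 would make the diazo carbon a good nucleophile. The forecaster judged the alkene unactivated, with the cyano group too remote to act on the double bond. The forecaster judged the electronic match poor. The forecaster concluded that a poor match would mean a barrier clearly above that of a diazo compound adding to an electron-poor alkene. The forecaster expected C6-C9 to run ahead, with C6 as the nucleophilic end and C9 as the open alkene carbon. The forecaster expected N4-C1 to trail, with two methyl groups flanking C1 and the terminal nitrogen as the weaker nucleophile. The forecaster guessed a length for each bond, and it guessed C6-C9 as the shorter one. The forecaster pictured partial bonding at both ends on an exothermic path, and it concluded that the transition state would be central.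

Now I open the calculation. I want the saddle point itself, and it comes with a single imaginary frequency of 435i cm-1.

I take C6-C9. The optimised structure has C6-C9 measuring 2.32 Å at the transition state. The forecast of 2.25 Å for C6-C9 turned out 0.07 Å too short, which counts as a hit.

And N4-C1? In the same structure I read N4-C1 measuring 2.22 Å. The forecast of 2.55 Å for N4-C1 turned out 0.33 Å too long. The guess that C6-C9 would be the shorter bond does not hold.

Where do these two bonds end up? The path closes with C6-C9 measuring 1.55 Å at the product end of the path and N4-C1 measuring 1.50 Å.

Lengths are one scale, and I want a second. Bond orders are Wiberg bond orders in the IAO basis and charges are IAO charges, at B3LYP-D3(BJ)/def2-SVP. The saddle point carries C6-C9 with a bond order of 0.32 at the transition state and N4-C1 with a bond order of 0.29. Two of the bonds drawn double in the reactants come next, with C6-N8 with a bond order of 1.26 and C9-C1 with a bond order of 1.52. C6-C9 stands at 34% of its change in bond order, and N4-C1 stands at 31% of its change in bond order. The two forming bonds have made 32% of their change in bond order on average. The blind forecast that the transition state would be central does not hold: this is an early transition state.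

I stay with the two forming bonds. At the transition state, C6-C9 and N4-C1 are about equally far along, with a synchronicity of 0.96 at the transition state. Along the path the bonds change in one stage, and along the path C6-C9 and N4-C1 change together. The imaginary mode adds its own count: of the stretching of the two forming bonds in the imaginary mode, C6-C9 makes up 57%.

What about the electrons? Partner A has given up 0.09 e of charge at the transition state, and partner B has taken up 0.09 e of charge at the transition state. I hold each terminus against its own reactant value. At the diazo carbon I set a charge of -0.05 e on C6 at the reactant end of the path beside a charge of 0.04 e on C6 at the transition state. At the terminal nitrogen I set a charge of -0.21 e on N4 at the reactant end of the path beside a charge of -0.12 e on N4 at the transition state.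

Now the frontier orbitals. Partner A brings the HOMO of partner A at -5.4 eV at B3LYP-D3(BJ)/def2-SVP and the LUMO of partner A at -1.0 eV at B3LYP-D3(BJ)/def2-SVP. Partner B brings the HOMO of partner B at -7.1 eV at B3LYP-D3(BJ)/def2-SVP and the LUMO of partner B at -0.1 eV at B3LYP-D3(BJ)/def2-SVP. The gap from the HOMO of partner A to the LUMO of partner B at B3LYP-D3(BJ)/def2-SVP, 5.3 eV, is smaller than the gap from the HOMO of partner B to the LUMO of partner A at B3LYP-D3(BJ)/def2-SVP, 6.0 eV.

Only now do I need energies. Here the level is ωB97M-V/def2-TZVP//B3LYP-D3(BJ)/def2-SVP in the gas phase, energies are told in electronic energy and a barrier is measured from the separated molecules, save where something else is named. Each partner must pay to reach the shape it has at the saddle point. The electronic distortion energy of partner B at B3LYP-D3(BJ)/def2-SVP in the gas phase, 10.4 kcal/mol, is smaller than that of partner A, 18.6 kcal/mol. Against that cost I set an electronic interaction energy of -19.9 kcal/mol between the two distorted partners at the transition state at B3LYP-D3(BJ)/def2-SVP in the gas phase.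

Between the two ends of the step lies a reaction energy of -43.9 kcal/mol between the separate, relaxed molecules of the two sides, in electronic energy at ωB97M-V/def2-TZVP//B3LYP-D3(BJ)/def2-SVP in the gas phase.

One question remains: how high is the pass? The barrier in electronic energy above the separated molecules in the gas phase, always with the saddle point and the minima on both sides as optimised at B3LYP-D3(BJ)/def2-SVP, comes to 9.0 kcal/mol at B3LYP-D3(BJ)/def2-SVP, 10.8 kcal/mol at M06-2X/6-311+G(d,p), 13.9 kcal/mol at M06-2X/def2-TZVP, 12.1 kcal/mol at ωB97X-D/def2-SVP and 12.4 kcal/mol at ωB97M-V/def2-TZVP. The blind forecast of 19.0 kcal/mol for the barrier in electronic energy above the separated molecules at ωB97M-V/def2-TZVP//B3LYP-D3(BJ)/def2-SVP in the gas phase turned out 6.6 kcal/mol too high.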